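Groups on and next to the reacting atoms, straight off the drawing: `C/[N+:8]([O-:4])=[CH:5]/c1ccc(Cl)cc1.CC(=O)[C:9]#[CH:7]>>CC(=O)[C:9]1=[CH:7][C@H:5](c2ccc(Cl)cc2)[N:8](C)[O:4]1`. The step drawn here, read from left to right, is a 1,3-dipolar cycloaddition of a nitrone to an alkyne.

Nitrone side, `C/[N+:8]([O-:4])=[CH:5]/c1ccc(Cl)cc1`: a methyl group sits on N8, and that nitrogen carries the formal positive charge. O4 is bonded to N8 and carries the formal negative charge. N8 is double-bonded to C5, and C5 bears one hydrogen and a para-chlorophenyl group. So the three-atom unit runs O4, N8, C5, with the methyl group on its middle atom and the para-chlorophenyl group on its carbon end. O4 has no substituent beyond N8.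

Alkyne side, `CC(=O)[C:9]#[CH:7]`: a terminal alkyne. C7 bears a hydrogen, and C9 bears an acetyl group, with the carbonyl carbon bonded straight to C9. The two ends of the triple bond carry different groups, so the drawing has to tell which end goes where: C5 pairs with C7, and O4 pairs with C9.

Two bonds form, C5-C7 and O4-C9. C5-N8 drops to a single bond. C7-C9 drops to a double bond. At the saddle point, the reacting atoms O4, N8, C5, C7 and C9 form a ring of five atoms.

Product, `CC(=O)[C:9]1=[CH:7][C@H:5](c2ccc(Cl)cc2)[N:8](C)[O:4]1`: the new ring is five-membered, with N8 and O4 still bonded to each other, and both formal charges are gone. C5 is now a stereocentre, bearing its hydrogen, the para-chlorophenyl group, N8 and C7. C9 now bears O4 and the acetyl group.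

Electronic energies in the gas phase, barriers from the separated molecules; both levels on geometries from B3LYP-D3(BJ)/def2-SVP. At M06-2X/def2-TZVP this step's barrier is 13.4 kcal/mol, at ωB97M-V/def2-TZVP 11.3 kcal/mol: a move by -2.1 kcal/mol. That move has a median of -1.2 kcal/mol in its class (194 steps computed alike) and runs from -1.9 kcal/mol to -0.8 kcal/mol in eight of ten: this step lies under the lower end of that span. For a next step of this class computed alike: add the class's median to the barrier at M06-2X/def2-TZVP and allow for 0.7 kcal/mol: so near the sum came to the barrier at ωB97M-V/def2-TZVP in eight of ten or more of these steps. On this step itself 13.4 kcal/mol with the median added gives 12.2 kcal/mol, 0.9 kcal/mol from the 11.3 kcal/mol at ωB97M-V/def2-TZVP: outside that allowance.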